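`[c:4]1([CH3:1])c2cc(ccc2[o:3][c:2]1-[c:5]1[cH:10]c(C(NN)=O)n[n:9]1-[c:6]1[cH:8]cccc1)Cl`

A: One side is a benzofuran with a chlorine on its benzene ring, and the other is a pyrazole; a single bond, C2-C5, joins the five-membered furan ring to the five-membered pyrazole ring.

B: Here it is: `[c:4]1([CH3:1])c2cc(ccc2[o:3][c:2]1-[c:5]1[cH:10]c(C(NN)=O)n[n:9]1-[c:6]1[cH:8]cccc1)Cl`

A: The pyrazole carbon beyond C10 carries a carbonyl side chain that ends in a pair of bonded nitrogens.

B: What moves?

A: The step is a biaryl-type turn through the plane.

B: Around C2-C5, C4 bears a methyl group, O3 is bare, N9 bears an aryl ring and C10 bears a hydrogen Going through the plane brings C4 past C10 and O3 past N9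

A: The forecaster began with the five-membered rings, whose outward-splayed substituents were thought to clash less than those on six-membered rings, though each ring still kept one crowded side. The forecaster then wanted the methyl held away from the phenyl, which put C4 on the side of C10 and O3 on the side of N9, and this was judged the easier planar passage. Conjugation between the electron-rich benzofuran and the pyrazole was taken to favour flatness. Against it stood the methyl hydrogens pressing on H10, and O3 nearing C6 and the pi cloud of the phenyl. The phenyl was expected to relieve some of this by turning further out of the pyrazole plane, with C8 moving away, and the methyl by rotating a gentler face towards H10. From that compromise the forecaster pictured a moderately twisted minimum and, with regained conjugation offsetting much of the steric cost, a small barrier. The remote side chain was assigned almost no part in the motion.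

B: OrbMol v2 (a neural network potential) yielded both geometries and energies.

A: How did the twist run?

B: Before the turn the twist about C2-C5 is about 50°, at the saddle point 5°, after the turn about 55° The guess for the twist at the start, 40°, lay about 10° too narrow

A: What meets at each edge?

B: On the edge where C4 faces C10, the closest contact at the transition state is H1···H10 at 2.33 Å On the edge where O3 faces N9, the closest contact at the saddle point is O3···C6 at 2.81 Å Here H1 is a methyl hydrogen, and C6 is the phenyl carbon bonded to N9.

A: The group joined through N9-C6 turns as well The torsion angle C4-C2-C5-N9 measures -173° at the transition state

B: At the saddle point C2-C5 comes to 1.45 Å; it is 1.46 Å before the turn and 1.46 Å after the turn The angle C2-C5-C10 reads 129° at the saddle point, against 129° before the turn and 130° after the turn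

A: The potential stands in for ωB97M-V/def2-TZVPD.

B: What about the energies?

A: The scale is gas-phase electronic energy, from the first minimum.

B: The turn crosses a 3.1 kcal/mol barrier.

A: The path was traced from one initial conformer.

B: On the barrier the forecaster gave 2.2 kcal/mol, which is 0.9 kcal/mol too low End minus start is 0.3 kcal/mol, too little to call one the lower

A: Which passage remains open?

B: The passage with C4 facing N9 was not computed.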